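The forecaster could see two structures, the list of bonds that change, the level of calculation and the medium. It could not see a single energy, distance or charge. A chemist handed the same scheme at the bench starts in the same place, by reading the drawing from left to right. The drawing is this: `C[C:4](=[O:1])[N:3](C)[Si:8](C)(C)c1ccoc1>>C/[C:4]([O:1][Si:8](C)(C)c1ccoc1)=[N:3]\C`. As drawn, from left to right, this step is a 1,3-shift of a silyl group from nitrogen to oxygen.

Take the left side atom by atom. N3 carries a methyl group, the carbonyl carbon C4 and the silicon atom Si8. C4 carries a methyl group of its own and is doubly bonded to O1. Si8 carries two methyl groups and a furan ring joined through a ring carbon. On the right side, Si8 is bonded to O1 and C4 is doubly bonded to N3. The Si8-N3 bond breaks and the Si8-O1 bond forms, so C4-O1 drops to a single bond and N3-C4 rises to a double bond. Silicon keeps the same three carbon groups on both sides of the arrow.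

The forecaster pictured silicon holding N3 and O1 at once at the transition state. It reasoned that silicon would tolerate this expanded coordination well. It mistakenly thought that the oxygen lone pair would point toward silicon after a rotation about the Si8-N3 bond, though it is rotation about the N3-C4 bond that turns O1 toward silicon. The forecaster argued that the furyl ring would increase the positive character at silicon. It expected this to make the approach of O1 easier. The forecaster judged the barrier from what silicon migrations between nitrogen and oxygen should cost, with the furyl ring expected to help a little. The forecaster reasoned that nitrogen and oxygen were of similar size and that reactant and product would be close in energy. It expected a nearly symmetric transition state from this. The forecaster assumed that Si8-N3 would be stretched and that Si8-O1 would be formed to a comparable degree. Both distances should then be about equal, and that symmetry should place the transition state centrally along the path.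

Now to the calculation, with the bonds at silicon taken one at a time. It locates the saddle point between the two structures, with a single imaginary frequency of 146i cm-1. Si8-O1 makes up 61% of the stretching of the two forming and breaking bonds in the imaginary mode, and Si8-N3 makes up 39% of the stretching of the two forming and breaking bonds in the imaginary mode. Two end points give the lengths something to be read against: the path starts with Si8-N3 measuring 1.81 Å at the reactant end of the path and closes with Si8-O1 measuring 1.72 Å at the product end of the path.

The breaking bond comes next, with Si8-N3 measuring 2.02 Å at the transition state. The forecast of 2.03 Å for Si8-N3 came out 0.01 Å too long, which counts as a hit. The forming bond then comes in with Si8-O1 measuring 1.98 Å. The forecast of 2.05 Å for Si8-O1 came out 0.07 Å too long, which counts as a hit.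

What does the step cost? For this question, energies are given in electronic energy with zero-point energy at M06-2X/def2-TZVP//B3LYP-D3(BJ)/def2-SVP in the gas phase, unless something else is named, and a barrier is counted from the reactant at its lowest located minimum. Between the two sides of the arrow the calculation gives a reaction energy of 1.8 kcal/mol in electronic energy with zero-point energy between the separate, relaxed molecules of the two sides at M06-2X/def2-TZVP//B3LYP-D3(BJ)/def2-SVP in the gas phase. The climb over the saddle point comes out as a 16.0 kcal/mol barrier in electronic energy with zero-point energy above the reactant at its lowest located minimum at M06-2X/def2-TZVP//B3LYP-D3(BJ)/def2-SVP in the gas phase. The blind forecast of 24.0 kcal/mol for the barrier in electronic energy with zero-point energy above the reactant at its lowest located minimum at M06-2X/def2-TZVP//B3LYP-D3(BJ)/def2-SVP in the gas phase came out 8.0 kcal/mol too high.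

That leaves the question of where on the path the saddle point stands, and for a chemist this means asking how far each bond has come. Here bond orders are Wiberg bond orders in the IAO basis and charges are IAO charges, at B3LYP-D3(BJ)/def2-SVP. Around silicon the computed structure has a bond order of 0.41 for Si8-O1 at the transition state and a bond order of 0.47 for Si8-N3. Across C4 the same structure has a bond order of 1.51 for N3-C4 and a bond order of 1.32 for C4-O1. The two heteroatoms start with N3 with a charge of -0.43 e at the reactant end of the path and O1 with a charge of -0.50 e. The same pair then shows N3 with a charge of -0.36 e at the transition state and O1 with a charge of -0.53 e. Back at silicon, Si8-O1 has made 56% of its change in bond order, and Si8-N3 has made 40% of its change in bond order. The step as a whole comes with a synchronicity of 0.83 at the transition state. The two forming and breaking bonds have made 48% of their change in bond order on average at the transition state. The blind forecast that the transition state would be central holds: this is a central transition state.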